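The bonds to be made and broken can be read straight off `Clc1cccc([N:7]=[N+:5]=[N-:4])c1.COC(=O)C[C:3]#[CH:9]>>COC(=O)C[c:3]1[n:7](-c2cccc(Cl)c2)[n:5][n:4][cH:9]1`: N7-C3 forms, N4-C9 forms, and the drawing shows no bond that breaks. In `[N-:4]=[N+:5]=[N:7]c1cccc(Cl)c1`, N7 is the nitrogen on the chlorinated aryl ring, N5 the middle nitrogen and N4 the end one. In `[CH:9]#[C:3]CC(=O)OC`, C9 is the alkyne end carrying hydrogen and C3 is the alkyne carbon carrying the methylene and the ester group. So N7 goes to the carbon with the side chain, N4 goes to the terminal carbon, and `COC(=O)C[c:3]1[cH:9][n:4][n:5][n:7]1-c1cccc(Cl)c1` has a five-membered ring of C3, N7, N5, N4 and C9. The step drawn here, read from left to right, is a 1,3-dipolar cycloaddition of an azide to an alkyne.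

Before I plan anything around this step, I want two answers. How high is the barrier at its saddle point, and how far does that number differ from one level to another? The saddle point and the minima on both sides were optimised at B3LYP-D3(BJ)/def2-SVP; every other level here is a single point on those geometries. The level is B3LYP-D3(BJ)/def2-SVP in the gas phase, the energies are given in electronic energy and a barrier is counted from the separated molecules, unless something else is named.

Take the differences ahead of the barriers, one level name after another. To begin, set against B3LYP-D3(BJ)/def2-SVP, B3LYP/6-31G(d)//B3LYP-D3(BJ)/def2-SVP raises the barrier, counted from the separated molecules, by 9.8 kcal/mol; both barriers are in electronic energy in the gas phase. Changing only the basis set of that level, set against B3LYP-D3(BJ)/def2-SVP, B3LYP/def2-SVP//B3LYP-D3(BJ)/def2-SVP raises the barrier, counted from the separated molecules, by 11.2 kcal/mol; both barriers are in electronic energy in the gas phase. For the third single point, set against B3LYP-D3(BJ)/def2-SVP, B3LYP-D3(BJ)/def2-TZVP//B3LYP-D3(BJ)/def2-SVP raises the barrier, counted from the separated molecules, by 4.9 kcal/mol; both barriers are in electronic energy in the gas phase. And for the fourth, set against B3LYP-D3(BJ)/def2-SVP, M06-2X/def2-TZVP//B3LYP-D3(BJ)/def2-SVP raises the barrier, counted from the separated molecules, by 10.3 kcal/mol; both barriers are in electronic energy in the gas phase.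

Those are differences between levels. The barriers themselves come next, beginning at the level of the geometry. The barrier in electronic energy above the separated molecules in the gas phase, always with the saddle point and the minima on both sides as optimised at B3LYP-D3(BJ)/def2-SVP, comes to 9.3 kcal/mol at B3LYP-D3(BJ)/def2-SVP, 19.1 kcal/mol at B3LYP/6-31G(d), 20.5 kcal/mol at B3LYP/def2-SVP, 14.2 kcal/mol at B3LYP-D3(BJ)/def2-TZVP and 19.6 kcal/mol at M06-2X/def2-TZVP.

Now the other end of the path, the product set against the starting molecules. The calculation has a reaction energy of -73.4 kcal/mol at B3LYP-D3(BJ)/def2-SVP in the gas phase, in electronic energy, between the separate, relaxed molecules of the two sides. The other four levels begin with a reaction energy of -64.2 kcal/mol at B3LYP/6-31G(d)//B3LYP-D3(BJ)/def2-SVP in the gas phase, in electronic energy, between the separate, relaxed molecules of the two sides. Next comes a reaction energy of -62.4 kcal/mol at B3LYP/def2-SVP//B3LYP-D3(BJ)/def2-SVP in the gas phase, in electronic energy, between the separate, relaxed molecules of the two sides. The third entry is a reaction energy of -64.9 kcal/mol at B3LYP-D3(BJ)/def2-TZVP//B3LYP-D3(BJ)/def2-SVP in the gas phase, in electronic energy, between the separate, relaxed molecules of the two sides. The set closes with a reaction energy of -68.7 kcal/mol at M06-2X/def2-TZVP//B3LYP-D3(BJ)/def2-SVP in the gas phase, in electronic energy, between the separate, relaxed molecules of the two sides.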